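`CC[C@H](C[C:2](c1ccc(Cl)c(Cl)c1)=[O:6])N1CCCC1.[RuH2:1]<-1<-2(<-[P](CC[NH:3]1CC[P]2(C)C)(C)C)<-[C-]#[O+]`

The organic partner is a ketone, and the drawing ties it to no metal: C2 carries O6, a dichlorophenyl ring and a chain bearing an ethyl group and a pyrrolidine ring. Its partner is a ruthenium dihydride carbonyl complex, shown here with the ketone: `CC[C@H](C[C:2](c1ccc(Cl)c(Cl)c1)=[O:6])N1CCCC1.[RuH2:1]<-1<-2(<-[P](CC[NH:3]1CC[P]2(C)C)(C)C)<-[C-]#[O+]>>CC[C@H](C[C@@H:2](c1ccc(Cl)c(Cl)c1)[O-:6])N1CCCC1.[RuH+:1]<-1<-2(<-[C-]#[O+])<-[NH:3](CC[P]1(C)C)CC[P]2(C)C`. A neural network potential named OrbMol v2 yielded both energies and geometries. On the metal, Ru1 holds a pair of hydrides, and H1 is the one that moves. In the starting complex Ru1 carries carbon monoxide and an amine pincer with two dimethylphosphino arms. N3 is the central nitrogen of that pincer, bonded to Ru1 and bearing H3. What happens here is the shift of a hydride from a pincer complex of ruthenium to a carbonyl group, as far as the ion pair. In the drawing C2-H1 forms while Ru1-H1 breaks. In the drawn end, O6 carries a negative charge, Ru1 a positive one, and N3 keeps H3.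

The drawing leaves questions open. How far has H1 travelled toward C2 at the top? Does O6 already meet H3 there? Does H1 part from Ru1 entirely at the finish? How does the energy of the finish compare with that of the outset?

At the start the two drawn molecules form one complex. No bond lengths are given for the start and the end, as too few were checked. The top is the point where H1 passes between Ru1 and C2. At the top C2-H1 measures 1.63 Å, and at the top Ru1-H1 is 1.76 Å. On the oxygen side, O6···H3 is 1.81 Å at the top, and the angle N3-H3-O6 measures 156° at the top. N3-H3 reads 1.03 Å at the top, and at the top O6-C2 stands at 1.25 Å. Ru1-N3 is 2.19 Å at the top, and at the top the angle Ru1-H1-C2 comes to 141°. The step ends at an ion pair, in which O6 is held by H3 on N3. The drawing leaves it out, but at the end H1 is still held by Ru1 as well.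

Energies come last. OrbMol v2 imitates ωB97M-V/def2-TZVPD; a small network trained at this level on similar steps corrected its electronic energies. The electronic energies include no zero-point energy, and a hydrogen moves in this step. Gas-phase electronic energy is meant, counted from the first minimum. The forward step has a 6.7 kcal/mol barrier. Just one starting arrangement and conformer of the partners was followed. The profile also holds a barrier that comes to 4.1 kcal/mol for the way back, and the end lies 2.6 kcal/mol above the start.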